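`C[C@H]1OC[CH2:12][C@H:8]1[OH:3]>>C[C@@H](OC[CH3:12])[CH:8]=[O:3]` is the first reaction, and `C[C:5](=O)[C:2](C)(C)N[C:6](N)=[O:10]>>C[C:5](=O)[O:10][C:6]1(N)N[C:2]1(C)C` is the second reaction.

When the opening of the hydroxylated cyclic ether and the acetyl shift in the substituted urea are told in electronic energy and then in free energy, which of the two has the higher barrier each time?

The first reaction starts from one neutral molecule built on a saturated five-membered ring. Walking round the ring, one meets the ring oxygen, an unlabelled methylene, the methylene C12, the carbon C8 and a methine carbon that carries a methyl group and closes back onto the ring oxygen. C8 bears the hydroxyl group, made up of O3 and its hydrogen H3. The molecule is thus a cyclic ether and a secondary alcohol in one, with the alcohol carbon right beside the methyl-bearing carbon. Both of these carbons are drawn as stereocentres.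

Four bonds change in this ring opening, all in the same step. O3-H3 breaks, and the hydroxyl hydrogen leaves its oxygen. C12-C8 breaks, and the ring opens at that point. C12-H3 forms, which hands the hydrogen to the ring methylene. C8-O3 rises to a double bond.

What stands at the end is an open chain with an aldehyde group at one end, C8 being the carbonyl carbon and O3 the carbonyl oxygen. C12 is now the methyl end of an ethyl group on the ether oxygen, and that oxygen has kept both of its carbon neighbours. The methyl-bearing carbon now stands between the ether oxygen and the aldehyde group, and it is the one stereocentre left in the drawing. The ring and the hydroxyl group are gone, and a carbonyl group is new. At the transition state C12, C8, O3 and H3 form a ring of four atoms.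

The second reaction starts from an open chain that holds two carbonyl groups. At one end lies a methyl ketone, with C5 as its carbonyl carbon. C5 is bonded to C2, a carbon with no hydrogen on it, which bears two methyl groups and a nitrogen. That nitrogen carries one hydrogen and is bonded on to C6, the carbonyl carbon of a urea. C6 also bears an amino group, and its carbonyl oxygen is O10.

Two bonds form and one breaks in this acetyl shift, and a fourth bond changes its order. C2-C5 breaks, which takes the acetyl group off C2. C5-O10 forms, which puts the acetyl group on the urea oxygen. C2-C6 forms, which joins the two carbons on either side of the nitrogen. C6-O10 drops to a single bond.

The product holds a three-membered ring of C2, C6 and the nitrogen between them, an aziridine. C2 keeps its two methyl groups. C6 carries the two ring bonds, the amino group and O10, and O10 carries the acetyl group, which gives an acetate ester on a ring carbon. The urea carbonyl is gone, and the ketone carbonyl has become an ester carbonyl. At the transition state C2, C5, O10 and C6 form a ring of four atoms.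

Side by side, the two drawings share their outline. Each reaction takes one molecule to one isomer of it, and each moves a group between a carbon and an oxygen. The first reaction carries a hydrogen from oxygen to carbon, and the second reaction carries an acetyl group from carbon to oxygen. The first reaction opens a ring and the second reaction closes one. Carbonyl groups go from none to one in the first reaction and from two to one in the second reaction.

Hydrogens can be counted off the drawings too. Of the ten hydrogens on the hydroxy ether, nine sit on carbon and one, H3, sits on oxygen. Of the twelve hydrogens on the urea, nine sit on the three methyl groups and three on nitrogen, and all twelve stay on the atoms that carry them. Counting along the changing bonds of both drawings, we find that one or more of the bonds that form or break in the first reaction end at a hydrogen atom, in the second reaction none does; both start from one molecule and end as one; the two are paired because their electronic barriers lie within 5.0 kcal/mol, their heavy atoms within three, they share no molecule and are not of one class.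

The level is ωB97M-V/def2-TZVP on geometries from B3LYP-D3(BJ)/def2-SVP in the gas phase throughout; each barrier is counted from the minimum at the reactant end of the path. Temperature 298.15 K; zero-point and thermal terms from a frequency calculation at B3LYP-D3(BJ)/def2-SVP.

For the first reaction, in kcal/mol: 87.2 in electronic energy, 81.9 with zero-point energy, 81.9 as an enthalpy, 82.0 as a free energy (harmonic, 1 atm), 82.0 as a free energy (low modes after Grimme, 1 M). The barrier of the second reaction, kind by kind, in kcal/mol: 85.9 (electronic energy), 83.1 (with zero-point energy), 82.9 (enthalpy), 83.4 (free energy, harmonic, 1 atm), 83.3 (free energy, low modes after Grimme, 1 M).

From 1 atm to 1 M neither free-energy barrier moves: in each reaction one species becomes one saddle point. What is left of the last step once the standard state is set aside, 0.0 in the first reaction and -0.1 kcal/mol in the second, is the low modes' treatment after Grimme.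

The first reaction's barrier is the higher by 1.3 kcal/mol in electronic energy and the lower by 1.3 kcal/mol in free energy (low modes after Grimme, 1 M): the two have changed places. Zero-point energy changes the first reaction's barrier less the second's by -2.5, the step to enthalpy by +0.2, the step to free energy by -0.4 and the last step by +0.1 kcal/mol: -2.6 kcal/mol in all, from +1.3 kcal/mol in electronic energy to -1.3 kcal/mol in free energy (low modes after Grimme, 1 M); a plus raises the first reaction's barrier against the second's. No other step moves the gap as far as zero-point energy does; that step leads in 74 of every 100 pairs of this kind (a hydrogen at the changing bonds in one reaction alone; both from one molecule to one) drawn as this one is, computed alike, in which one step leads at all. With zero-point energy the first reaction's barrier changes by -5.3 and the second reaction's by -2.8 kcal/mol: the lower step, by 2.5 kcal/mol, is the first reaction's.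

O3-H3 is the bond from the hydroxyl oxygen to its hydrogen, on the carbon C8 of the five-membered ring. In the calculation, above 2,500 cm-1 the first reaction has ten modes in the reactant and nine at the saddle point, the second twelve and twelve; in both the first count equals the number of bonds to hydrogen atoms; O3-H3, the one bond to hydrogen that breaks in the first reaction, stands beside one such mode that is missing at its saddle point; the second reaction has no bond to hydrogen that breaks and keeps every such mode.

Across the pair, of the two zero-point steps the modes above 2,500 cm-1 give -5.7 in the first reaction and -1.2 kcal/mol in the second, 4.5 kcal/mol apart, the lower in the first reaction; all other modes together give +0.4 in the first and -1.6 kcal/mol in the second.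

With the ring opening set beside the acetyl shift, as in 79 of 100 pairs of this kind, the reaction with a hydrogen among the atoms whose bonds form or break has the lower zero-point step; this share is counted over all pairs of the kind, and asks only which zero-point step is the lower. The modes above 2,500 cm-1 are the stretches of the bonds to hydrogen; in the first reaction the hydrogen whose bond breaks has no such stretch at the saddle point, and that stretch's zero-point energy comes off the barrier; of the 4.5 kcal/mol that the modes above 2,500 cm-1 put between the two zero-point steps, all other modes together take back 2.0 kcal/mol.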